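`C[C:4]#[N+:9][O-:1].CC(C)N(C)[C:5]#[N:3]>>CC(C)N(C)[c:5]1[o:1][n:9][c:4](C)[n:3]1`

`C[C:4]#[N+:9][O-:1].CCN(C)[C:5]#[N:3]>>CCN(C)[c:5]1[o:1][n:9][c:4](C)[n:3]1`

One class holds both reactions shown: taken from left to right as drawn, either one is a 1,3-dipolar cycloaddition of a nitrile oxide to a cyano group.

The isopropyl member and the ethyl member start from the same nitrile oxide, which has a methyl group on C4, a triple bond C4-N9, and O1 on N9, with a positive formal charge on N9 and a negative one on O1. Beside it on the left-hand side of each reaction stands a cyano group, C5 triple-bonded to N3, with C5 attached to an amino nitrogen that also bears a methyl group. On the right-hand side of each reaction stands one molecule with a five-membered ring of C5, O1, N9, C4 and N3. This side has two new bonds, C4-N3 and O1-C5. The triple bonds C4-N9 and N3-C5 are gone, and both atom pairs remain joined in the ring. The formal charges on N9 and O1 are gone too. The one group changed sits on the amino nitrogen: isopropyl in the isopropyl member, ethyl in the ethyl member. On both sides that nitrogen is bonded to C5, which places the group next to an atom whose bonds change, one atom away from C5.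

What is compared throughout is the electronic reaction energy at B3LYP-D3(BJ)/def2-SVP; either member's reaction energy is a difference between the separate, relaxed molecules of the two sides: right-hand side less left-hand side; which member has the lower, that is the more negative, reaction energy is said only for differences above 1.0 kcal/mol; structures are not part of the comparison: reactants and products are the gas-phase ones in both media.

For the reaction energy in the gas phase the calculation returns -63.5 kcal/mol for the isopropyl member and -64.8 kcal/mol for the ethyl member, so that the ethyl member lies 1.3 kcal/mol lower.

In a conductor-like polarizable continuum model of acetonitrile the reaction energy of the isopropyl member is -58.1 kcal/mol and that of the ethyl member -59.1 kcal/mol, 1.0 kcal/mol from each other: no lower member is named.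

The difference, the ethyl member's reaction energy less the isopropyl member's, is itself a reaction energy: that of a formal exchange, the ethyl member's reaction run forwards and the isopropyl member's run backwards.

The shifts from the gas phase to the conductor-like model of acetonitrile are +5.4 kcal/mol (the isopropyl member) and +5.7 kcal/mol (the ethyl member); the difference reads -1.3 kcal/mol in the gas phase and -1.0 kcal/mol in the conductor-like model of acetonitrile and so changes by 0.3 kcal/mol.

The count for this class covers 60 pairs built from 45 reactions: the median sizes are 3.8 kcal/mol for the shift of a reaction energy and 0.8 kcal/mol for the change of a difference; in eight pairs out of ten the change stays at 1.1 kcal/mol or less; a lower member is named in the gas phase in 39 pairs; in the conductor-like model of acetonitrile that member stays lower in 35, gives way in none, and the call is too close in 4; this pair was itself counted.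

In the case of one more pair from this class, take the difference in the conductor-like model of acetonitrile to be its value in the gas phase: within 1.1 kcal/mol of that value eight times out of ten; the ranking is kept in 35 of 39 ranked pairs; for a single reaction energy the median shift is 3.8 kcal/mol, two times the difference's 0.8 kcal/mol or more; whether the continuum model is right in itself, these counts do not say.

In this pair the difference changes by 0.3 kcal/mol, within the rule's 1.1 kcal/mol; the ethyl member lies lower in the gas phase, while in the conductor-like model of acetonitrile no lower member can be named.

How often such an estimate holds was counted on some computed cases of the class; for further cases it may hold less often.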